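The question is which bonds change in `CO/[CH:9]=[CH:8]/[CH:6]=[CH2:4].C=CC(=O)[CH:5]=[CH2:3]>>C=CC(=O)[C@H:5]1[C@H:9](OC)[CH:8]=[CH:6][CH2:4][CH2:3]1`, what sits at the reacting atoms, and what barrier the step has. Two new carbon-carbon bonds have to be made, C4-C3 and C9-C5; no bond has to be broken outright, and four bonds change their order. As drawn, from left to right, this step is a Diels-Alder reaction. One reactant is a chain of four carbons, C9, C8, C6 and C4, with double bonds C8-C9 and C4-C6 joined through the single bond C6-C8. C4 is a methylene end. C9, at the opposite end of the chain, bears one hydrogen and a methoxy group, and C8 and C6 bear one hydrogen each. The other reactant is a ketone with a vinyl group on each side of its carbonyl carbon. One of these vinyl groups reacts: C5 is bonded to the carbonyl carbon and bears one hydrogen, and C3 is the methylene end. The second vinyl group and the carbonyl group carry no label, and none of their bonds changes. C4 and C3 bear hydrogens alone, whereas C9 carries the methoxy group and C5 the carbonyl group, so C9-C5 joins the two substituted carbons. C8-C9 drops to a single bond, C4-C6 drops to a single bond, and C3-C5 drops to a single bond; C6-C8 rises to a double bond. The product holds a new six-membered carbon ring with C6-C8 as its double bond; C9 now bears the methoxy group and C5 the side chain of carbonyl and vinyl, and both are drawn with a defined configuration. At the saddle point the reacting atoms form a ring of six atoms, and the transition state is exo, with the ketone's carbonyl group s-cis to the reacting double bond C3-C5. Barriers from the separated molecules, in electronic energy, in the gas phase, on geometries optimised at B3LYP-D3(BJ)/def2-SVP. Between B3LYP-D3(BJ)/def2-SVP and B3LYP-D3(BJ)/def2-TZVP this step's barrier moves by +3.7 kcal/mol: from 6.6 kcal/mol to 10.3 kcal/mol. For that change the class's median is +4.1 kcal/mol over 3,831 steps computed alike; eight of ten lie between +3.3 kcal/mol and +5.1 kcal/mol; this step lies inside that span. The barrier at B3LYP-D3(BJ)/def2-SVP with the class's median added came within 1.0 kcal/mol of the barrier at B3LYP-D3(BJ)/def2-TZVP in eight of ten or more of these steps: allow for as much on a next step of the class. This step's own sum, 10.7 kcal/mol, misses its barrier at B3LYP-D3(BJ)/def2-TZVP by 0.4 kcal/mol: within the allowance.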